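The structure is `c1c(/C=C/[C@H]2[CH2:7][N:6]([C@H:4](C)CC2)[C:1]([c:5]2cc(C)cc[c:2]2-n2nccn2)=[O:3])ncc(F)c1`. Begin at the fluorine on the pyridine ring. That ring carries an alkene, and the alkene leads to a carbon of a piperidine ring, a stereocentre whose neighbour C7 is a methylene bonded to N6. On the other flank of N6 stands C4, a second stereocentre, which bears a methyl group. N6 is bonded to C1, which carries O3 and joins C5 of a benzene ring. Beside C5, C2 holds a triazole ring through its middle nitrogen, and a methyl group sits elsewhere on the benzene ring.

What happens here is a turn around the bond from carbon to nitrogen of a tertiary amide. No bond forms or breaks, and start and end are drawn alike: the carbonyl group stays with the benzene ring while the piperidine ring swings about C1-N6. OrbMol v2 (a neural network potential) supplied both geometries and energies.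

The drawing leaves several questions open. Which flank of the piperidine ring faces O3 at each end of the swing? How far do the torsions run, and where do C4 and C7 stand halfway? Does C1-N6 stretch, and does N6 stay level? How do the carbonyl bond and the benzene ring respond? How high is the barrier?

In the form it leaves C4 stands on the side of O3, and in the form it reaches C7 does. The torsion O3-C1-N6-C7 is about -175° in the form it leaves, 57° at the transition state and about 0° in the form it reaches. The torsion angle O3-C1-N6-C4 passes from about 5° through -77° at the saddle to about 175°. At the saddle point C4 and C7 straddle the carbonyl plane and lean toward O3. C1-N6 runs from 1.36 Å through 1.43 Å in the transition state to 1.36 Å. The angle sum at N6 reads about 345° at the saddle, against 360° in the form it leaves and 360° in the form it reaches. C1-O3 moves from 1.22 Å in the form it leaves to 1.20 Å at the transition state and to 1.22 Å in the form it reaches. At the saddle point C1-C5 comes to 1.50 Å; it is 1.51 Å in the form it leaves and 1.51 Å in the form it reaches. The twist about C5-C1 (zero when flat) goes from about 70° in the form it leaves to about 50° at the transition state and to about 70° in the form it reaches.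

Counting starts at the starting minimum, in gas-phase electronic energy, unless noted. The swing costs a barrier of 22.3 kcal/mol in electronic energy. The barrier is that of a single initial conformer. The end lies 4.0 kcal/mol above the start in electronic energy. Against that stands a barrier of 18.3 kcal/mol in electronic energy for the way back. OrbMol v2 was fitted to ωB97M-V with def2-TZVPD. Thermal corrections give 21.5 kcal/mol as the free energy of activation at 298 K and one atmosphere (low modes after Grimme). In free energy at 298 K, the end minus the start is 2.8 kcal/mol. Just one of the two ways over the top was followed.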